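In the alkyne `[CH:8]#[C:4]C(C)(C)Cl`, C4 carries a carbon bearing two methyl groups and a chlorine atom, while C8 is the terminal carbon with one hydrogen of its own. The borane `[BH:7]1OCCO1` is a five-membered ring of two oxygens, two carbons and one boron. B7 carries H7 and the two ring oxygens. As drawn, the reaction runs `CC(C)(Cl)[C:4]#[CH:8].C1CO[BH:7]O1>>CC(C)(Cl)[C:4](=[CH2:8])[B:7]1OCCO1`. As drawn, from left to right, this step is a hydroboration of an alkyne by a free monomeric borane, boron and hydrogen adding to one side over four centres. Two bonds form, C4-B7 and C8-H7, and one breaks, B7-H7. C4-C8 is drawn triple on the left and double on the right. In the product, C4 bears the boron ring and the chlorine-bearing carbon, and C8 is a methylene end holding the former H7.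

How high is the saddle point between these two ends? Does one figure describe it, or several, according to the kind of energy quoted? And where does the step end? A figure needs a convention first. The setting, unless another is named: electronic energy, ωB97M-V/def2-TZVP//B3LYP-D3(BJ)/def2-SVP, the gas phase, with a barrier measured from the separated molecules.

In bare electronic energy, the step carries a barrier of 32.4 kcal/mol at ωB97M-V/def2-TZVP//B3LYP-D3(BJ)/def2-SVP in the gas phase, in electronic energy, above the separated molecules. Adding zero-point energy leaves a barrier of 32.5 kcal/mol at ωB97M-V/def2-TZVP//B3LYP-D3(BJ)/def2-SVP in the gas phase, in electronic energy with zero-point energy, above the separated molecules. Expressed as a shift, going from electronic energy to electronic energy with zero-point energy at B3LYP-D3(BJ)/def2-SVP in the gas phase moves the barrier, counted from the separated molecules, by 0.1 kcal/mol: the two values count as about the same.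

The enthalpy of activation is the enthalpy of the saddle point minus the enthalpy of the separated molecules, with zero-point and thermal energy included in each. In enthalpy, the calculation places the step at a barrier of 32.1 kcal/mol at ωB97M-V/def2-TZVP//B3LYP-D3(BJ)/def2-SVP in the gas phase, in enthalpy, above the separated molecules. As a shift, going from electronic energy to enthalpy at B3LYP-D3(BJ)/def2-SVP in the gas phase moves the barrier, counted from the separated molecules, by 0.3 kcal/mol: the two values count as about the same.

Free energy comes next, and with it a barrier of 45.0 kcal/mol at ωB97M-V/def2-TZVP//B3LYP-D3(BJ)/def2-SVP in the gas phase, in free energy (harmonic, 1 atm), above the separated molecules. Going from electronic energy to free energy (harmonic, 1 atm) at B3LYP-D3(BJ)/def2-SVP in the gas phase raises the barrier, counted from the separated molecules, by 12.6 kcal/mol. The treatment of low modes is the following choice, and the step then carries a barrier of 45.3 kcal/mol at ωB97M-V/def2-TZVP//B3LYP-D3(BJ)/def2-SVP in the gas phase, in free energy (low modes after Grimme, 1 atm), above the separated molecules. Going from electronic energy to free energy (low modes after Grimme, 1 atm) at B3LYP-D3(BJ)/def2-SVP in the gas phase raises the barrier, counted from the separated molecules, by 12.9 kcal/mol.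

The standard state remains to be considered. With the harmonic treatment, its change brings a barrier of 43.1 kcal/mol at ωB97M-V/def2-TZVP//B3LYP-D3(BJ)/def2-SVP in the gas phase, in free energy (harmonic, 1 M), above the separated molecules. Going from electronic energy to free energy (harmonic, 1 M) at B3LYP-D3(BJ)/def2-SVP in the gas phase raises the barrier, counted from the separated molecules, by 10.7 kcal/mol. With the low modes after Grimme, the same change brings a barrier of 43.4 kcal/mol at ωB97M-V/def2-TZVP//B3LYP-D3(BJ)/def2-SVP in the gas phase, in free energy (low modes after Grimme, 1 M), above the separated molecules. Going from electronic energy to free energy (low modes after Grimme, 1 M) at B3LYP-D3(BJ)/def2-SVP in the gas phase raises the barrier, counted from the separated molecules, by 11.0 kcal/mol.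

The path ends at a reaction energy of -50.0 kcal/mol at B3LYP-D3(BJ)/def2-SVP in the gas phase, in electronic energy, between the minima at the two ends of the path. The step has a reaction energy of -48.0 kcal/mol at ωB97M-V/def2-TZVP//B3LYP-D3(BJ)/def2-SVP in the gas phase, in electronic energy, between the minima at the two ends of the path.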